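`N#Cc1cccc([C@@H:7]2[CH:2]=[CH:6][O:8]2)c1>>N#Cc1cccc(/[CH:7]=[CH:2]/[CH:6]=[O:8])c1`

`C[Si](C)(C)[C@H:7]1[CH:2]=[CH:6][O:8]1>>C[Si](C)(C)/[CH:7]=[CH:2]/[CH:6]=[O:8]`

The pair shown is made of two reactions of a single class: from left to right as drawn, a four-electron ring opening of a 2H-oxete each time.

The 3-cyanophenyl member and the trimethylsilyl member share one skeleton on the left-hand side: a four-membered ring with one oxygen atom and one carbon-carbon double bond. Around that ring the atoms run C7, C2, C6, O8, and C7 bears one hydrogen and the varied group. The right-hand side of each member is an open chain of these atoms, with an aldehyde group at C6. The change of bonds is the same in both. O8-C7 breaks, so the ring is gone. O8-C6 rises to a double bond, C2-C7 rises to a double bond, drawn trans, and C6-C2 drops to a single bond. The one group changed is that on C7: a 3-cyanophenyl group in one member, a trimethylsilyl group in the other. In the 3-cyanophenyl member a carbon of the benzene ring is bonded directly to C7; in the trimethylsilyl member the silicon atom is. On each side of each reaction, the group thus sits on an atom whose bonds change. The cyano group stands further off, at the meta position of that benzene ring.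

Only the kind of energy changes; level and medium stay B3LYP-D3(BJ)/def2-SVP and the gas phase; right-hand side less left-hand side, taken between the reactant and the product, each at its lowest located minimum: that is either member's reaction energy; lower means further towards the negative; at 1.0 kcal/mol or less apart, two reaction energies are too close to call; structures are not part of the comparison: reactants and products are those of B3LYP-D3(BJ)/def2-SVP, and so are the harmonic frequencies; each free energy is that of ideal gases at 1 atm and 298.15 K. In electronic energy, -33.0 kcal/mol is computed as the reaction energy of the 3-cyanophenyl member, -30.5 kcal/mol as that of the trimethylsilyl member; the two differ by 2.5 kcal/mol, with the 3-cyanophenyl member the lower. In free energy the 3-cyanophenyl member shows a reaction energy of -33.8 kcal/mol, the trimethylsilyl member one of -31.7 kcal/mol; the two differ by 2.1 kcal/mol, with the 3-cyanophenyl member the lower. Subtracting the 3-cyanophenyl member's reaction energy from the trimethylsilyl member's gives the energy of a formal exchange: the trimethylsilyl member's reaction forwards, the 3-cyanophenyl member's backwards. The shifts from electronic energy to free energy are -0.8 kcal/mol (the 3-cyanophenyl member) and -1.2 kcal/mol (the trimethylsilyl member); the difference reads +2.5 kcal/mol in electronic energy and +2.1 kcal/mol in free energy and so changes by 0.4 kcal/mol. From 264 reactions of this class 368 pairs were formed and counted: 0.4 kcal/mol is the median size of a difference's change, 1.4 kcal/mol that of a reaction energy's shift; in eight pairs out of ten the change is 0.7 kcal/mol or less; of 303 pairs with a lower member in electronic energy, that member is still the lower in free energy in 290, the other one in none, and the call is too close in 13; this pair was itself counted. Given a further pair from this class, the difference in electronic energy serves as the estimate in free energy, to within 0.7 kcal/mol eight times out of ten; of the 303 ranked pairs the ranking survives in 290; the 0.4 kcal/mol of a difference compares with 1.4 kcal/mol for a reaction energy on its own: at least double; the accuracy of the harmonic treatment is not what these counts test. For this pair the rule is off by 0.4 kcal/mol, a miss within the 0.7 kcal/mol that covers eight pairs in ten; and the 3-cyanophenyl member keeps the lower reaction energy from electronic energy to free energy.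

How often such an estimate holds was counted on some computed cases of the class; for further cases it may hold less often.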